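Let us read the drawing of `c1cc[c:9]([CH-:6][O:4][CH2:7][CH:1]=[CH2:3])cc1` before anything else. C6 carries the formal negative charge, and it sits between the phenyl carbon C9 and the ether oxygen O4. On the other side of O4 hangs an unsubstituted allyl group, C7 then C1 then the terminal C3. In the product `c1cc[c:9]([C@@H:6]([CH2:3][CH:1]=[CH2:7])[O-:4])cc1` the charge stands on O4. C3-C6 forms and C7-O4 breaks. C1-C7 rises to a double bond and C3-C1 drops to a single bond. The reacting atoms close a ring of five atoms at the transition state.

How high would we put the saddle point from the structures alone? The forecaster reasoned that the phenyl group delocalises the carbanion and should thereby make the climb harder than for a bare alkyl anion. It reasoned that the unsubstituted allyl terminus would leave the approach to C3 open. The forecaster argued that a carbon-carbon bond replaces a carbon-oxygen bond, that the pi bond would merely move, and that the charge should end on the electronegative oxygen. It expected the loss of benzylic delocalisation to trim that gain.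

Now we need a convention: the level is ωB97M-V/def2-TZVP//B3LYP-D3(BJ)/def2-SVP in the gas phase and the energies are given in electronic energy, unless something else is named; a barrier is counted from the reactant at its lowest located minimum. The calculation gives a barrier of 10.9 kcal/mol in electronic energy above the reactant at its lowest located minimum at ωB97M-V/def2-TZVP//B3LYP-D3(BJ)/def2-SVP in the gas phase. On the barrier, the blind forecast of 13.0 kcal/mol for the barrier in electronic energy above the reactant at its lowest located minimum at ωB97M-V/def2-TZVP//B3LYP-D3(BJ)/def2-SVP in the gas phase came out 2.1 kcal/mol too high. For the overall energy change, the blind forecast of -21.0 kcal/mol for the reaction energy in electronic energy between the separate, relaxed molecules of the two sides at ωB97M-V/def2-TZVP//B3LYP-D3(BJ)/def2-SVP in the gas phase came out 5.3 kcal/mol too high.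

We walk through the kinds of energy next. With zero-point energy, going from electronic energy to electronic energy with zero-point energy moves the barrier by 0.9 kcal/mol, which counts as about the same. The enthalpy of activation is the enthalpy of the transition state minus that of the reactant, thermal terms included. Here going from electronic energy to enthalpy lowers the barrier by 1.2 kcal/mol. For the harmonic free energy, going from electronic energy to free energy (harmonic, 1 atm) moves the barrier by 0.4 kcal/mol, which counts as about the same. With the other treatment of the low modes the calculation gives a barrier of 10.3 kcal/mol in free energy (low modes after Grimme, 1 atm) above the reactant at its lowest located minimum at ωB97M-V/def2-TZVP//B3LYP-D3(BJ)/def2-SVP in the gas phase. At the other standard state the calculation gives a barrier of 10.3 kcal/mol in free energy (low modes after Grimme, 1 M) above the reactant at its lowest located minimum at ωB97M-V/def2-TZVP//B3LYP-D3(BJ)/def2-SVP in the gas phase.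

From where do we count? There is a second starting point on the board, and from it the calculation gives a barrier of 8.1 kcal/mol in electronic energy above the minimum at the reactant end of the path at ωB97M-V/def2-TZVP//B3LYP-D3(BJ)/def2-SVP in the gas phase.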